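The reactant `CS[C:7](=[S:1])[O:4][CH2:3][CH2:8]C#N` is a xanthate ester: a methylthio group sits on C7, and a cyano group sits on C8, the carbon next to the methylene C3. The right-hand side holds two molecules, the thiol `CS[C:7]([SH:1])=[O:4]` and acrylonitrile, `N#C[CH:8]=[CH2:3]`.

The step drawn here, read from left to right, is a Chugaev elimination.

Where does the hydrogen H8 go? In the reactant it stands on C8, beside the cyano group, and in the thiol it stands on S1. The H8-C8 bond breaks and the H8-S1 bond forms.

What parts the reactant into two molecules? The C3-O4 bond breaks. This is the one link between the fragment that holds C7 and the fragment that holds C3 and C8.

Which bonds between heavy atoms change their drawn order? C8-C3 rises to a double bond, the alkene of acrylonitrile. O4-C7 rises to a double bond, and C7-S1 drops to a single bond: the carbon-sulfur double bond of the xanthate gives way to a carbonyl group in the thiol.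

How large is the ring? At the transition state, the reacting atoms form a ring of six atoms.

Both reaction energies are differences between the separate, relaxed molecules of the two sides, product side less reactant side; throughout this class one molecule becomes two; the level is B3LYP-D3(BJ)/def2-SVP in the gas phase, for geometries and harmonic frequencies too; 298.15 K, every species an ideal gas at 1 atm.

This step's reaction energy: 13.8 kcal/mol in electronic energy, -3.9 kcal/mol in free energy; the correction is -17.7 kcal/mol.

-13.3 kcal/mol is the entropy term by itself: splitting one molecule into two trades vibration for translation and rotation; beside the entropy term stands -4.4 kcal/mol of zero-point energy and thermal enthalpy.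

For the 8,144 computed steps of whatever class in which one molecule becomes two, the largest with 24 non-hydrogen atoms, the corrections have their median at -15.1 kcal/mol; -17.1 kcal/mol to -13.3 kcal/mol holds four in five; where no class is known, take 15.1 kcal/mol off the electronic reaction energy and keep a margin of 2.0 kcal/mol. The margin is too narrow for some kinds of splitting, though, which take off about 18 kcal/mol.

Set apart as this class, 152 counted steps show a median correction of -18.1 kcal/mol, with -19.3 kcal/mol to -17.2 kcal/mol for four in five; the step told here stands inside that range.

The reaction energy in free energy of a further step of this class is estimated by its electronic reaction energy less 18.1 kcal/mol, the margin being 1.2 kcal/mol (how far that range reaches from its median); such a margin covers the correction alone and says nothing of how accurate either reaction energy is.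

This step by the coarser rule: -1.3 kcal/mol, against -3.9 kcal/mol from the calculation, a gap of 2.6 kcal/mol, outside that rule's margin of 2.0 kcal/mol.

With the class known, 13.8 kcal/mol less 18.1 kcal/mol comes to -4.3 kcal/mol, which leaves 0.4 kcal/mol to the computed -3.9 kcal/mol, inside the class's margin of 1.2 kcal/mol; on this step the class's rule is the closer of the two.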